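Question: how does the ring closure between `[CH2-][N+]#Cc1ccc(OC)cc1` and `C#CSC` run along its path, where does the transition state lie, and in what order do the two new bonds appear?

At the reactant end there are two separate molecules. In `COc1ccc([C:3]#[N+:5][CH2-:1])cc1` a methylene carbon C1 with a formal negative charge is joined to a positively charged nitrogen N5, and N5 is drawn with a triple bond to C3, the carbon that carries the methoxyphenyl ring. In `CS[C:2]#[CH:4]` the triple bond links C2, which bears the methylthio group, to the terminal carbon C4, which bears a hydrogen. The product `COc1ccc([C:3]2=[N:5][CH2:1][C:2](SC)=[CH:4]2)cc1` holds a ring of five atoms: C3, N5, C1, C2 and C4. Reading the drawings, C3-C4 forms and C1-C2 forms. The bond C4-C2 is drawn triple in the alkyne and double in the product, and C3-N5 likewise goes from triple to double. The formal charges on C1 and N5 are gone in the product.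

Three things are open. How long are the two new contacts where the bond changes start, and what has the energy done by then? Where on the path is the top? Do the two new bonds grow side by side or one after the other?

Two conventions are needed for what comes next. For the energies, what follows is electronic energy at B3LYP-D3(BJ)/def2-SVP in the gas phase wherever nothing else is named, with each barrier counted from the complex of the two partners. For the bonding measures, the bond orders are of Wiberg's kind, in the IAO basis and the charges are IAO charges.

The place to look at the start is the pair of gaps between the ends of the three-atom unit and the two alkyne carbons. There, 1% into the stretch of the path in which the bonds change, the electronic energy at B3LYP-D3(BJ)/def2-SVP in the gas phase stands at 3.9 kcal/mol above the complex of the two partners; C3-C4 is 2.66 Å long (bond order 0.08), C1-C2 is 2.99 Å long (0.05).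

Next comes the question of the top of the path. In the calculation, the transition state comes at 28% of the stretch of the path in which the bonds change. The climb to it comes out as a 5.7 kcal/mol barrier in electronic energy above the complex of the two partners at B3LYP-D3(BJ)/def2-SVP in the gas phase. A single-point energy on the same geometries gives a 7.8 kcal/mol barrier in electronic energy above the complex of the two partners at ωB97M-V/def2-TZVP//B3LYP-D3(BJ)/def2-SVP in the gas phase.

Beyond the top, the thing to watch is again the pair of new contacts, now in the middle of the stretch, along with the energy against the starting complex. The computed path shows that 50% into the stretch of the path in which the bonds change, the electronic energy at B3LYP-D3(BJ)/def2-SVP in the gas phase stands at 0.6 kcal/mol below the complex of the two partners; C3-C4 is 2.15 Å long (bond order 0.51), C1-C2 is 2.33 Å long (0.42).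

What remains is the order of the two bond formations, which decides whether any species with only one new bond appears on the way. On the number of stages, the path has a single stage. As for the sequence, along the path C3-C4 and C1-C2 change together.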